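`C/[N:8]=[CH:7]/[O:5][CH:4]=O>>C[N:8]([CH:7]=[O:5])[CH:4]=O`

`COc1ccccc1[C:4](=O)[O:5]/[CH:7]=[N:8]/C>>COc1ccccc1[C:4](=O)[N:8](C)[CH:7]=[O:5]`

Taken from left to right as drawn, the one reaction is a Mumm rearrangement and so is the other.

The hydrogen member and the 2-methoxyphenyl member share one reacting core. On the left-hand side of each, N8 carries a methyl group and is double-bonded to C7, C7 is bonded to O5, and O5 is bonded to C4, the carbon of a carbonyl group. Each reaction has one molecule on the left and one on the right. On the right-hand side, N8 carries the methyl group, C7 and C4, and both of these carbons are carbonyl carbons, with O5 as the oxygen on C7. Set the two sides against each other and N8-C4 is the new bond, while O5-C4 breaks. C7-O5 rises to a double bond, and C7-N8 drops to a single bond. The one group that is changed is the substituent on C4: a hydrogen atom in the hydrogen member, a benzene ring with a methoxy group in the 2-methoxyphenyl member. On each side this group sits directly on C4, an atom whose bonds change. The methoxy oxygen stands on the ring carbon adjacent to the one bonded to C4.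

One definition serves both members: right-hand side less left-hand side, taken between the reactant and the product, each at its lowest located minimum; what is compared throughout is the electronic reaction energy at B3LYP-D3(BJ)/def2-SVP; reaction energies are ranked with their signs, the more negative being the lower, and not ranked at 1.0 kcal/mol or less apart; the structures of reactants and products were optimised once, in the gas phase, and both media use them.

Taken in the gas phase, the reaction energy is -23.0 kcal/mol in the hydrogen member's case and -20.3 kcal/mol in the 2-methoxyphenyl member's: a difference of 2.7 kcal/mol, and the hydrogen member lies lower.

In a conductor-like polarizable continuum model of toluene the reaction energy of the hydrogen member is -24.0 kcal/mol and that of the 2-methoxyphenyl member -20.5 kcal/mol; the hydrogen member's reaction energy is the lower of the two, by 3.5 kcal/mol.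

The difference, the 2-methoxyphenyl member's reaction energy less the hydrogen member's, is itself a reaction energy: that of a formal exchange, the 2-methoxyphenyl member's reaction run forwards and the hydrogen member's run backwards.

The step from the gas phase to the conductor-like model of toluene changes the reaction energy of the hydrogen member by -1.0 kcal/mol and that of the 2-methoxyphenyl member by -0.2 kcal/mol; with its sign, the difference is +2.7 kcal/mol before and +3.5 kcal/mol after the change, 0.8 kcal/mol apart.

The count for this class covers 136 pairs built from 109 reactions: one reaction energy shifts by 0.5 kcal/mol and a pair's difference by 0.3 kcal/mol (median sizes); in eight pairs out of ten the difference changes by 0.6 kcal/mol at most; 96 pairs can be ranked in the gas phase, and in the conductor-like model of toluene the ranking is unchanged in 93, reversed in none and lost, as too close, in 3; that count includes this pair.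

For one more pair from the class, estimate the difference in the conductor-like model of toluene by the one in the gas phase; eight times out of ten the two lie within 0.6 kcal/mol; the lower member stays the lower in 93 of 96 pairs that can be ranked; for a single reaction energy the median shift is 0.5 kcal/mol, above the difference's 0.3 kcal/mol yet under two times that; agreement between the two settings is counted; the accuracy of the continuum model is a separate matter.

Carried over unchanged, this pair's difference would be off by 0.8 kcal/mol, outside the 0.6 kcal/mol allowed; in the gas phase as in the conductor-like model of toluene, the lower reaction energy belongs to the hydrogen member.

How often such an estimate holds was counted on some computed cases of the class; for further cases it may hold less often.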